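Notes on this step, for later use. The forecaster could see the two structures, the bonds that change, the level and the medium; it could see no number from the calculation.

The step as drawn: `CC[C:8]#[N+:7][S-:6].CS[CH:4]=[CH2:3]>>CC[C:8]1=[N:7][S:6][C@H:4](SC)[CH2:3]1`. As drawn, from left to right, this step is a 1,3-dipolar cycloaddition of a nitrile sulfide to an alkene. Partner A is `CC[C:8]#[N+:7][S-:6]`, which bears S6, N7 and C8, and partner B is `[CH2:3]=[CH:4]SC`, which bears C3 and C4.

Reading the drawing first. Partner A is a chain of C8, N7 and S6, with an ethyl group on C8, a formal positive charge on N7 and a formal negative charge on S6. Partner B is an alkene: C3 is its methylene end and C4 is the carbon that bears the methylthio group. Two bonds form, C8-C3 and S6-C4. C3-C4 drops to a single bond. C8-N7 is drawn triple on the left and double on the right. The product is a five-membered ring with one sulfur and one nitrogen in it.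

The forecaster pictured C8 as the electrophilic end of partner A and C3 as the nucleophilic site of partner B. It reasoned that the lone pair on the sulfur of the methylthio group would push density onto C3. The forecaster expected C8 and C3 to carry the strongest interaction, so that contact should be the tighter one at the transition state. It reasoned that a large, soft sulfur with a longer equilibrium bond length should leave S6-C4 quite long at that point. The forecaster inferred its barrier from the reactivity of partner A and the good orbital match it expected. The forecaster concluded that this barrier and a strongly exothermic ring closure should put the transition state early.

Now the calculation, geometry before energy. The optimised transition state has a C8-C3 distance of 2.17 Å at the transition state. The forecast of 2.20 Å for C8-C3 was 0.03 Å too long, which counts as a hit. On the sulfur side the same structure has an S6-C4 distance of 3.02 Å. The forecast of 2.60 Å for S6-C4 was 0.42 Å too short. For scale, the closed ring has a C8-C3 distance of 1.52 Å at the product end of the path and an S6-C4 distance of 1.86 Å.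

Next, the energy. Barriers are counted from the complex of the two partners; unless something else is named they are given in electronic energy, in the gas phase, at ωB97M-V/def2-TZVP//B3LYP-D3(BJ)/def2-SVP. The climb comes out as a 15.1 kcal/mol barrier in electronic energy above the complex of the two partners at ωB97M-V/def2-TZVP//B3LYP-D3(BJ)/def2-SVP in the gas phase. The blind forecast of 12.0 kcal/mol for the barrier in electronic energy above the complex of the two partners at ωB97M-V/def2-TZVP//B3LYP-D3(BJ)/def2-SVP in the gas phase was 3.1 kcal/mol too low. Past the saddle point the path runs on to the ring, with a reaction energy in electronic energy between the minima at the two ends of the path at ωB97M-V/def2-TZVP//B3LYP-D3(BJ)/def2-SVP in the gas phase that comes to -43.3 kcal/mol.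

Where does the cost of reaching the saddle point sit? The electronic distortion energy of partner B at B3LYP-D3(BJ)/def2-SVP in the gas phase, 3.8 kcal/mol, is smaller than that of partner A, 12.5 kcal/mol. Beside it stands an electronic interaction energy of -15.6 kcal/mol between the two distorted partners at the transition state at B3LYP-D3(BJ)/def2-SVP in the gas phase. On the frontier orbitals, the gap from the HOMO of partner A to the LUMO of partner B at B3LYP-D3(BJ)/def2-SVP, 5.7 eV, and the gap from the HOMO of partner B to the LUMO of partner A at B3LYP-D3(BJ)/def2-SVP, 5.6 eV, are about the same.

Last question: what does the transition state look like? A word on terms: by bond order is meant the Wiberg bond order in the IAO basis, by charge the IAO charge, at B3LYP-D3(BJ)/def2-SVP. Along the path the bonds change in one stage. The saddle point carries C8-C3 with a bond order of 0.31 at the transition state and S6-C4 with a bond order of 0.19. The two bonds of the old framework show C8-N7 with a bond order of 2.20 and C3-C4 with a bond order of 1.60. C8-C3 stands at 32% of its change in bond order, and S6-C4 stands at 19% of its change in bond order. On average the two forming bonds stand at 25% of their change in bond order, with a synchronicity of 0.76 at the transition state. The blind forecast that the transition state would be early holds: the transition state is early.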